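What does one see first in `C[C:5](C)=[S+:1][O-:8].C1COC([C:6]#[CH:7])O1>>C[C:5]1(C)[S:1][O:8][C:6](C2OCCO2)=[CH:7]1`? The forecaster pictured the sulfur compound as a three-atom unit, with C5 and O8 as its two ends and S1 in the middle. The step drawn here, read from left to right, is a 1,3-dipolar cycloaddition of a sulfine (a thiocarbonyl oxide) to an alkyne. Partner A is `C[C:5](C)=[S+:1][O-:8]`, which bears S1, C5 and O8, and partner B is `[CH:7]#[C:6]C1OCCO1`, which bears C6 and C7.

What does the drawing itself fix, before any guess is made? C5-C7 forms and O8-C6 forms in the same step. C5-S1 drops to a single bond, and C7-C6 drops to a double bond. The product, `C[C:5]1(C)[CH:7]=[C:6](C2OCCO2)[O:8][S:1]1`, is a five-membered ring that holds sulfur and oxygen as neighbours. C5 bears two methyl groups, C6 bears the acetal group, and C7 is the terminal alkyne carbon.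

What should the two new bonds look like at the transition state? The forecaster reasoned that the two methyl groups would make C5 the more nucleophilic end of the sulfine, which is probably mistaken, as that end is usually the oxygen. It reasoned that the acetal group on C6 would pull electrons inductively and mark C7 as the electrophilic site. C5 and C7 should then pair up naturally. The forecaster mistook O8, the harder end of the sulfine, for a soft end and expected it to be weakly bonded, so its bond to C6 should be the longer of the two forming bonds.

How high should the climb be? The alkyne was expected to be unactivated apart from a mild inductive pull of the acetal. It would also have to bend away from its linear shape, and that bending should cost energy. The sulfine was thought to be only a moderate dipole. The forecaster expected the loss of weak association in the complex to add to the barrier.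

And where on the path should the saddle point lie? The forecaster judged that neither bond would be very far along and that the alkyne would be only partly bent. It concluded that the transition state should sit roughly midway between reactants and product.

Now the calculation, and before any energy, the terms on which its energies are read: barriers are counted from the complex of the two partners; unless something else is named they are given in electronic energy, in the gas phase, at ωB97M-V/def2-TZVP//B3LYP-D3(BJ)/def2-SVP. How much energy separates the two ends of the step? The calculation finds a reaction energy in electronic energy between the minima at the two ends of the path at ωB97M-V/def2-TZVP//B3LYP-D3(BJ)/def2-SVP in the gas phase that comes to -45.7 kcal/mol. Does anything stand between those ends? The path has a single stage. How high, then, is the climb? The saddle point sits at a barrier of 27.9 kcal/mol in electronic energy above the complex of the two partners at ωB97M-V/def2-TZVP//B3LYP-D3(BJ)/def2-SVP in the gas phase. The blind forecast of 22.0 kcal/mol for the barrier in electronic energy above the complex of the two partners at ωB97M-V/def2-TZVP//B3LYP-D3(BJ)/def2-SVP in the gas phase was 5.9 kcal/mol too low.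

With the height settled, what has to be known next is the geometry of that saddle point. Take the carbon-carbon contact: the optimised structure has C5-C7 measuring 2.21 Å at the transition state. The forecast of 2.20 Å for C5-C7 was 0.01 Å too short, which counts as a hit. For the contact from oxygen to carbon, the same structure has O8-C6 measuring 2.18 Å. The forecast of 2.35 Å for O8-C6 was 0.17 Å too long. What do these contacts become in the finished ring? There the calculation reaches C5-C7 measuring 1.51 Å at the product end of the path and O8-C6 measuring 1.36 Å.

What do the frontier orbitals of the separate partners say? The gap from the HOMO of partner A to the LUMO of partner B at B3LYP-D3(BJ)/def2-SVP, 7.0 eV, is larger than the gap from the HOMO of partner B to the LUMO of partner A at B3LYP-D3(BJ)/def2-SVP, 5.5 eV.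

What has moved by the time the saddle point is reached? Charge and bonding each need a stated measure: bond orders are Wiberg bond orders in the IAO basis and charges are IAO charges, at B3LYP-D3(BJ)/def2-SVP. Has charge passed between the partners? The saddle point carries a net charge of -0.01 e on partner A at the transition state and a net charge of 0.01 e on partner B at the transition state. How far have the bonds come? The bond order of C5-C7 at the transition state, 0.34, is larger than that of O8-C6, 0.27. The bonds already present in the partners carry a C5-S1 bond order of 1.29 at the transition state, a C7-C6 bond order of 2.49 and an S1-O8 bond order of 1.15. C5-C7 stands at 34% of its change in bond order, while O8-C6 stands at 26% of its change in bond order. The two forming bonds have made 30% of their change in bond order on average. Where, then, does the saddle point lie? The blind forecast that the transition state would be central does not hold: the transition state is early.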